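The nitrile imine `COC[C:3]#[N+:5][N-:6][CH:8]=[C:9](C)[CH3:7]` carries a methoxymethyl group on the nitrile carbon C3, its methylene carbon bonded directly to C3, and C3 bears no hydrogen. N5, the neighbour of C3, carries the formal plus charge and N6 the formal minus charge. N6 also bears the vinyl group, whose near carbon C8 holds one hydrogen and whose far carbon C9 holds two methyl groups, one of them C7, with H7 among its three hydrogens. The product is the azine `COC/[CH:3]=[N:5]/[N:6]=[CH:8]\[C:9](C)=[CH2:7]`. The step drawn here, read from left to right, is a [1,6] shift of hydrogen from a methyl group, cis to the dipole on the far carbon of the vinyl group, to the nitrile carbon of an N-vinyl nitrile imine, giving an azine. This shift is one of two rival steps of this nitrile imine, and this calculation does not show it to beat the other, ring closure to a 4H-pyrazole. One bond is new on the product side, H7-C3, and one is gone, H7-C7: H7 passes from C7 to C3. C3 then bears the former H7 and the methoxymethyl group, and it is joined to N5 by a double bond where the reactant has a triple bond. The product as drawn carries no formal charges. C8-N6 rises to a double bond. C9-C8 drops to a single bond. C7-C9 rises to a double bond, and C7, a methyl carbon in the reactant, becomes a methylene end with two hydrogens. Electronic energies in the gas phase are used throughout; a reaction energy is the difference between the reactant and the product, each at its lowest located minimum; one set of geometries, optimised at B3LYP-D3(BJ)/def2-SVP, serves both levels. At B3LYP-D3(BJ)/def2-SVP this step's reaction energy is -17.3 kcal/mol; at ωB97M-V/def2-TZVP it is -23.2 kcal/mol; the shift is -5.9 kcal/mol. Among the 99 steps counted for this class, the same change of level shifts the reaction energy by -7.2 kcal/mol in the median, by -8.6 kcal/mol to -5.9 kcal/mol in eight of ten; among those counted, this step lies at the upper end of that span. On a further step of the class, the class's rule gives that step's reaction energy at ωB97M-V/def2-TZVP as the one at B3LYP-D3(BJ)/def2-SVP less 7.2 kcal/mol, give or take 1.4 kcal/mol, that span's farthest reach from its median; the margin tells how well the one level can stand in for the other in this class, not how accurate either is. This step by the rule: -17.3 kcal/mol less 7.2 kcal/mol comes to -24.5 kcal/mol; at ωB97M-V/def2-TZVP the calculation gives -23.2 kcal/mol, 1.3 kcal/mol away, inside the margin; the rule aside, 5.9 kcal/mol separates the value at B3LYP-D3(BJ)/def2-SVP from the value at ωB97M-V/def2-TZVP.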